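`COC(=O)C[C:6]1=[CH:8][C@H:5](C)[O:1][C:3](=O)[CH2:4]1`

Notes on this one, straight from the drawing. C5 carries a methyl group and one hydrogen, and it is the stereocentre; its other two neighbours are O1 and C8. C8 has one hydrogen and a double bond to C6. C6 carries the side arm, a methylene and then a methyl ester. C4 is a ring methylene, sitting between C6 and the carbonyl carbon C3. C3 holds O1 and its own carbonyl oxygen.

The whole molecule is `COC(=O)CC1=C[C@H](C)OC(=O)C1`, with labels `COC(=O)C[C:6]1=[CH:8][C@H:5](C)[O:1][C:3](=O)[CH2:4]1`. It has one six-membered ring, and that ring is a cyclic ester. Going round it: O1, C3, C4, C6, C8, C5, and back to O1.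

The reaction as drawn is `COC(=O)C[C:6]1=[CH:8][C@H:5](C)[O:1][C:3](=O)[CH2:4]1>>COC(=O)C[C:6](/[CH:8]=[CH:5]/C)=[CH2:4].O=[C:3]=[O:1]`. Two bonds break: C4-C3 and C5-O1. That cuts the ring in two places and takes C3 out with both of its oxygens. In the same step, C4-C6 rises to a double bond, C8-C5 rises to a double bond, O1-C3 rises to a double bond, and C6-C8 drops to a single bond.

Two molecules come out. One is carbon dioxide, `O=[C:3]=[O:1]`, made of C3, O1 and the old carbonyl oxygen. The other is the open-chain diene `C=C(/C=C/C)CC(=O)OC`, with labels `COC(=O)C[C:6](/[CH:8]=[CH:5]/C)=[CH2:4]`. C4 keeps its two hydrogens and is now the terminal methylene of the diene. The side arm stays on C6, now an inner diene carbon joined to C4 and C8, and its methyl ester is unchanged. C8 keeps its hydrogen. The methyl group stays on C5, at the other end of the diene, and C5 is no longer a stereocentre. The double bond between C8 and C5 is drawn trans, with the methyl group across from C6.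

For this reaction's class there is a card, counted over 53 reactions that we computed ourselves; as drawn, each is a retro-hetero-Diels-Alder loss of carbon dioxide from a 3,6-dihydro-2-pyranone to a diene, and each has a path that joins its two ends; all of them are computed here along the path that forms the new stereogenic double bond in the (E) form, and start from a 3,6-dihydro-2-pyranone with groups at position 6 and on the double bond. The level is ωB97M-V/def2-TZVP//B3LYP-D3(BJ)/def2-SVP in the gas phase, the energies are electronic, and a barrier counts from the minimum at the reactant end of the path. Eight of ten barriers of the card lie between 36.3 kcal/mol and 50.2 kcal/mol; the median is 40.6 kcal/mol. As an estimate for a member left out, the median of the others has a mean absolute error of 4.9 kcal/mol; for 21% of the members it lies within two kcal/mol. Made without this reaction, the estimate is 40.7 kcal/mol. The calculation gives a barrier of 38.7 kcal/mol. Among the card's barriers this one lies inside the span that holds eight of ten. The estimate is 2.0 kcal/mol too high; this miss is smaller than the card's mean error, 4.9 kcal/mol. At the saddle point, C4-C3: between 1.69 Å and 1.81 Å in eight of ten of the card's reactions, 1.74 Å by the card's estimate, 1.73 Å in the calculation; C5-O1: between 2.20 Å and 2.26 Å in eight of ten of the card's reactions, 2.23 Å by the card's estimate, 2.26 Å in the calculation. Judged by how far the bond changes have come, the transition state is central.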